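`O=c1o[cH:2][c:1](C(F)(F)F)[cH:4][cH:7]1.O=[N+]([O-])c1ccc([C:9]#[CH:3])cc1>>O=C1O[C@H:2]2[C:1](C(F)(F)F)=[CH:4][C@@H:7]1[CH:3]=[C:9]2c1ccc([N+](=O)[O-])cc1`

`O=c1o[cH:2][c:1](C(F)(F)F)[cH:4][cH:7]1.[CH:3]#[CH:9]>>O=C1O[C@@H:2]2[C:1](C(F)(F)F)=[CH:4][C@H:7]1[CH:3]=[CH:9]2`

Each of the two reactions drawn here, read from left to right, is a Diels-Alder reaction of a 2-pyrone with an alkyne.

One thing changes between the two drawings: C9 of the alkyne carries a 4-nitrophenyl ring in the 4-nitrophenyl member and a plain hydrogen in the hydrogen member. The rest of the drawing is shared. The pyrone is a six-membered ring made up of the carbonyl carbon, the ring oxygen, C2, C1, C4 and C7, with a trifluoromethyl group on C1. The alkyne is C3 and C9 joined by a triple bond, and C3 carries a hydrogen in both members.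

Two bonds form, C7-C3 and C2-C9, and none breaks as drawn. Inside the pyrone, C1-C2 drops to a single bond, C7-C4 drops to a single bond, and C4-C1 rises to a double bond. The triple bond C3-C9 becomes a double bond.

The changed group sits directly on a reacting atom: C9 gains the bond to C2, and the group hangs from C9. In the 4-nitrophenyl member, the nitro group stands para to that attachment point on the aryl ring.

Each product is a bridged bicyclic lactone with C2 and C7 as its bridgeheads. Three two-atom bridges join them: the ring oxygen with the carbonyl carbon, C1 with C4, and C3 with C9. The product of the 4-nitrophenyl member carries the aryl ring at C9, and the product of the hydrogen member carries a hydrogen there.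

At 1.0 kcal/mol or less a gap counts as too close to call; all barriers here are electronic energies in the gas phase; the zero of both barriers is the separated molecules; no structure is optimised anew for either level: the geometries are those of B3LYP-D3(BJ)/def2-SVP.

At B3LYP-D3(BJ)/def2-SVP the barrier is 17.2 kcal/mol for the 4-nitrophenyl member and 18.4 kcal/mol for the hydrogen member: the 4-nitrophenyl member has the lower one, by 1.2 kcal/mol.

The barriers at ωB97M-V/def2-TZVP are 22.6 kcal/mol for the 4-nitrophenyl member and 22.6 kcal/mol for the hydrogen member: the two are the same to the tenth, too close to call.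

With the change of level the 4-nitrophenyl member's barrier moves by +5.4 kcal/mol and the hydrogen member's by +4.2 kcal/mol; taken as the hydrogen member's barrier less the 4-nitrophenyl member's, the gap is +1.2 kcal/mol at B3LYP-D3(BJ)/def2-SVP and 0.0 kcal/mol at ωB97M-V/def2-TZVP, a move of 1.2 kcal/mol.

For the 533 pairs counted in this class, which 315 reactions make up, a single barrier moves by a median of 4.6 kcal/mol, the gap of a pair by a median of 0.6 kcal/mol, signs left aside; eight of ten gaps keep within 1.4 kcal/mol; counted over the 344 pairs whose gap is called at B3LYP-D3(BJ)/def2-SVP: the same order at ωB97M-V/def2-TZVP in 251, the other order in 14, too close to call in 79; this pair is one of those counted.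

Where a further pair of the class comes in, the gap at ωB97M-V/def2-TZVP is usually found within 1.4 kcal/mol of the gap at B3LYP-D3(BJ)/def2-SVP; a barrier by itself moves by 4.6 kcal/mol in the median, at least twice as far as a gap (0.6 kcal/mol); how true either level is lies outside these numbers.

With 1.2 kcal/mol, the move of this pair's gap lies within the 1.4 kcal/mol that eight of ten keep; the order of the two is called at B3LYP-D3(BJ)/def2-SVP and too close to call at ωB97M-V/def2-TZVP.

How often such an estimate holds was counted on some computed cases of the class; for further cases it may hold less often.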